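On seeing `C/[CH:9]=[CH:5]/[CH:2]=[CH2:4].CO/[CH:6]=[CH:8]/C=O>>CO[C@@H:6]1[C@@H:9](C)[CH:5]=[CH:2][CH2:4][C@H:8]1C=O`, the forecaster thought of a poor match between the ends that must meet. The step drawn here, read from left to right, is a Diels-Alder reaction. Partner A is `[CH2:4]=[CH:2]/[CH:5]=[CH:9]/C`, which bears C2, C4, C5 and C9, and partner B is `CO/[CH:6]=[CH:8]/C=O`, which bears C6 and C8. Read from the drawing, C4-C8 and C9-C6 form, and a ring of six carbons closes. C2-C5 rises to a double bond. C4-C2, C5-C9 and C8-C6 each drop to a single bond.

The forecaster reasoned that the methoxy group on C6 gave electron density through the alkene to the aldehyde on C8, which would leave that double bond less hungry for electrons. C6 should be the carbon most in want of a nucleophile. The methyl group on C9 should push electron density toward the far end of the chain, and that should make C4 the most nucleophilic end. The forecaster reasoned that C4 going to C8 would run against that natural polarisation. The forecaster concluded that the barrier should stand above that of a plainer pair of partners.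

The two new bonds were expected to differ. The forecaster judged that C4-C8 would join an unsubstituted methylene end to the aldehyde-bearing carbon with good overlap, so that bond should stay the shorter one at the transition state. C9-C6 would join two substituted carbons, methyl against methoxy, and it should stay the longer of the two. The forecaster pictured a structure roughly midway along the path, with both bonds still beyond their final lengths.

Now to the calculation, and to the geometry a chemist can picture. The calculation locates a transition state with a single imaginary frequency of 518i cm-1, and the path has a single stage. The reacting atoms form a ring of six atoms there, on the endo path with the formyl group as reference.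

Take the methylene end of the chain. Its new bond shows C4-C8 measuring 2.28 Å at the transition state, on the way to C4-C8 measuring 1.54 Å at the product end of the path. The blind forecast of 2.15 Å for C4-C8 at the transition state turned out 0.13 Å too short, which counts as a hit.

The methyl-bearing end is next. Here the optimised structure has C9-C6 measuring 2.09 Å, on the way to C9-C6 measuring 1.55 Å at the product end of the path. The blind forecast of 2.45 Å for C9-C6 at the transition state turned out 0.36 Å too long. The guess that C4-C8 would be the shorter of the two new bonds at the transition state did not hold.

Then come the energies. Unless something else is named, barriers are counted from the separated molecules and given in free energy (harmonic, 1 M), in the gas phase, at PBE0-D3(BJ)/def2-TZVP//B3LYP-D3(BJ)/def2-SVP. Start from the frontier orbitals of the two separate molecules. The gap from the HOMO of partner B to the LUMO of partner A at B3LYP-D3(BJ)/def2-SVP, 6.0 eV, is larger than the gap from the HOMO of partner A to the LUMO of partner B at B3LYP-D3(BJ)/def2-SVP, 4.8 eV.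

Pulling the transition state apart into its two bent partners gives an account of the climb. The 25.4 kcal/mol of electronic energy to distort partner A, the 16.1 kcal/mol of electronic energy to distort partner B and the electronic interaction energy of -23.2 kcal/mol between them add up to the barrier of 18.3 kcal/mol in electronic energy above the separated molecules at B3LYP-D3(BJ)/def2-SVP in the gas phase. Partner by partner, the electronic distortion energy of partner A at B3LYP-D3(BJ)/def2-SVP in the gas phase, 25.4 kcal/mol, is larger than that of partner B, 16.1 kcal/mol.

The finished ring comes with a reaction energy of -19.5 kcal/mol in free energy (harmonic, 1 M) between the separate, relaxed molecules of the two sides at PBE0-D3(BJ)/def2-TZVP//B3LYP-D3(BJ)/def2-SVP in the gas phase.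

Back to the climb itself. For the barrier in free energy, the barrier in free energy (harmonic, 1 M) above the separated molecules in the gas phase, always with the saddle point and the minima on both sides as optimised at B3LYP-D3(BJ)/def2-SVP, comes to 31.9 kcal/mol at B3LYP-D3(BJ)/def2-SVP, 31.9 kcal/mol at B3LYP-D3(BJ)/6-31G(d), 38.4 kcal/mol at ωB97M-V/def2-TZVP, 35.2 kcal/mol at ωB97X-D/def2-SVP and 34.0 kcal/mol at PBE0-D3(BJ)/def2-TZVP. The blind forecast of 28.0 kcal/mol for the barrier in free energy (harmonic, 1 M) above the separated molecules at PBE0-D3(BJ)/def2-TZVP//B3LYP-D3(BJ)/def2-SVP in the gas phase turned out 6.0 kcal/mol too low.

What remains is the question of how far the ring closure has got at the transition state. By bond order is meant the Wiberg bond order in the IAO basis, by charge the IAO charge, at B3LYP-D3(BJ)/def2-SVP. Along the carbon chain of partner A, the structure carries a C2-C5 bond order of 1.43 at the transition state, a C4-C2 bond order of 1.46 and a C5-C9 bond order of 1.39. For the new bonds, C4-C8 has covered 35% of the way to its product bond order, and C9-C6 has covered 47% of the way to its product bond order. The two forming bonds have made 41% of their change in bond order on average. The blind forecast that the transition state would be central holds: this is a central transition state.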